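The ring of atoms in which the bonds change is where you and I start today, and the reaction as drawn holds all of it: `C[C:5]#[N+:8][O-:6].O=C1C=CC(=O)N1C[CH:4]=[CH2:7]>>C[C:5]1=[N:8][O:6][C@@H:4](CN2C(=O)C=CC2=O)[CH2:7]1`. Which atoms make up that ring? At the transition state the reacting atoms form a ring of five: C5, N8, O6, C4 and C7. Three of them come from the nitrile oxide `CC#[N+][O-]`, and two come from the alkene end of `C=CCN1C(=O)C=CC1=O`.

Take the nitrile oxide. C5 carries a methyl group and is joined to N8 by a triple bond. N8 bears the positive formal charge, and O6, at the end of the chain, bears the negative one.

Now the other partner. It has a five-membered imide ring with two carbonyl groups and a carbon-carbon double bond of its own, and a second carbon-carbon double bond outside that ring. Which of the two reacts? Look at the product `C[C:5]1=[N:8][O:6][C@@H:4](CN2C(=O)C=CC2=O)[CH2:7]1`: the double bond in the imide ring stands there as drawn, and the one that reacts is C7-C4. C4 carries the methylene group that leads to the imide nitrogen, and C7 is the terminal methylene end.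

Which atom bonds to which? Read the labels: C5 bonds to C7, and O6 bonds to C4. Two bonds form in this one step. C7-C4 drops to a single bond, C5-N8 drops to a double bond, and N8-O6 is drawn single on both sides. What do you have at the end? A five-membered ring with one carbon-nitrogen double bond, the methyl group still on C5, and C4 as a stereocentre that carries the methylene bridge to the imide.

How high is the barrier of this step?

No structure was relaxed in a solvent: each number there rests on single points at the gas-phase geometries and is set against the gas phase; energies are electronic, at B3LYP-D3(BJ)/def2-SVP, the barrier counted from the complex of the two partners; 0.5 kcal/mol or less counts as about the same. For this cycloaddition the calculation finds a barrier of 15.5 kcal/mol in the gas phase. In acetonitrile the conductor-like model lowers the barrier by 0.5 kcal/mol and SMD lowers it by 0.5 kcal/mol: both count as about the same as in the gas phase. In toluene the conductor-like model lowers the barrier by 0.3 kcal/mol and SMD leaves it unchanged to the tenth of a kcal/mol: both count as about the same as in the gas phase. Acetonitrile and toluene leave the barrier about where the other does, 0.2 kcal/mol apart, both in the conductor-like model. By charge is meant the IAO charge. The labelled atoms are C5, N8 and O6 of the nitrile oxide and the alkene carbons C4 and C7, and at them C5-C7 and O6-C4 form, C5-N8 drops to a double bond and C7-C4 drops to a single bond. Signs aside, the labelled atoms bear 0.11 e less charge at the transition state than at the reactant end of the path. Of every 100 steps computed alike whose labelled atoms bear over 0.10 e less charge, signs aside, at the transition state, acetonitrile in the conductor-like model lowers the barrier in 31, leaves it about the same in 36 and raises it in 33: this step is one of the 36 with about the same barrier; in SMD acetonitrile leaves this step's barrier about the same.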